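A: In `N#Cc1cccc([C:2]2=[CH:1][CH2:6][CH:11]=[CH:5][CH2:10]2)c1>>N#Cc1cccc(-[c:2]2[cH:1][cH:6][cH:11][cH:5][cH:10]2)c1.[H][H]`, H6-H10 forms. H6-C6 breaks. C10-H10 breaks as well.

B: Where do those two hydrogens stand in the reactant?

A: H6 stands on C6 and H10 on C10. These are the two saturated carbons of the six-membered ring, three bonds apart along the ring in either direction. The cyano-substituted benzene ring is attached at C2. The step drawn here, read from left to right, is a loss of dihydrogen from a cyclohexa-1,4-diene to an arene.

B: What happens to the rest of the ring?

A: C1-C2 and C5-C11 are its double bonds as drawn. C6-C1, C6-C11, C2-C10 and C10-C5 gain double-bond character on the way to the arene ring of the product.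

B: Then the open questions are these. How high is the saddle point for this step, what is the reaction energy, and how far do those numbers differ from one level to another?

A: The saddle point and the minima on both sides were optimised at B3LYP-D3(BJ)/def2-SVP, and each further level here is a single point on those geometries. Barriers are counted from the reactant at its lowest located minimum; unless something else is named they are given in electronic energy, in the gas phase, at B3LYP-D3(BJ)/def2-SVP. On those structures the calculation gives a barrier in electronic energy above the reactant at its lowest located minimum at B3LYP-D3(BJ)/def2-SVP in the gas phase that comes to 46.4 kcal/mol. For the step as a whole it finds a reaction energy of -1.5 kcal/mol in electronic energy between the separate, relaxed molecules of the two sides at B3LYP-D3(BJ)/def2-SVP in the gas phase.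

B: What comes out at B3LYP-D3(BJ)/def2-TZVP, keeping the geometries?

A: This single point yields a barrier in electronic energy above the reactant at its lowest located minimum at B3LYP-D3(BJ)/def2-TZVP//B3LYP-D3(BJ)/def2-SVP in the gas phase that comes to 46.5 kcal/mol. The step as a whole shows a reaction energy of -3.6 kcal/mol in electronic energy between the separate, relaxed molecules of the two sides at B3LYP-D3(BJ)/def2-TZVP//B3LYP-D3(BJ)/def2-SVP in the gas phase. In electronic energy in the gas phase, the change from B3LYP-D3(BJ)/def2-SVP to B3LYP-D3(BJ)/def2-TZVP//B3LYP-D3(BJ)/def2-SVP moves the barrier, counted from the reactant at its lowest located minimum, by 0.1 kcal/mol, which counts as about the same.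

B: Now a change of functional. What does M06-2X/6-31G(d) give?

A: The saddle point there has a barrier in electronic energy above the reactant at its lowest located minimum at M06-2X/6-31G(d)//B3LYP-D3(BJ)/def2-SVP in the gas phase that comes to 51.6 kcal/mol. For the two sides, the calculation has a reaction energy of 1.2 kcal/mol in electronic energy between the separate, relaxed molecules of the two sides at M06-2X/6-31G(d)//B3LYP-D3(BJ)/def2-SVP in the gas phase. In electronic energy in the gas phase, the change from B3LYP-D3(BJ)/def2-SVP to M06-2X/6-31G(d)//B3LYP-D3(BJ)/def2-SVP raises the barrier, counted from the reactant at its lowest located minimum, by 5.3 kcal/mol.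

B: And the last one, M06-2X/def2-TZVP?

A: That single point brings a barrier in electronic energy above the reactant at its lowest located minimum at M06-2X/def2-TZVP//B3LYP-D3(BJ)/def2-SVP in the gas phase that comes to 50.3 kcal/mol. Beside it stands a reaction energy of -0.5 kcal/mol in electronic energy between the separate, relaxed molecules of the two sides at M06-2X/def2-TZVP//B3LYP-D3(BJ)/def2-SVP in the gas phase. In electronic energy in the gas phase, the change from B3LYP-D3(BJ)/def2-SVP to M06-2X/def2-TZVP//B3LYP-D3(BJ)/def2-SVP raises the barrier, counted from the reactant at its lowest located minimum, by 3.9 kcal/mol.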